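Start with the nitrogen. In `C[C:7](=[O:9])[N:6]([SiH3:8])c1ccc(C#N)cc1`, N6 carries three groups: a silyl group, the acetyl carbon C7 and a 4-cyanophenyl ring. In `CC[N:6]([SiH3:8])[C:7](C)=[O:9]`, an ethyl group stands where the ring stood, and nothing else in the molecule differs. C7 bears O9 as a carbonyl oxygen, and it also bears a methyl group.

What happens to these atoms? The drawn reaction of the first molecule is `C[C:7](=[O:9])[N:6](c1ccc(C#N)cc1)[SiH3:8]>>C/[C:7]([O:9][SiH3:8])=[N:6]\c1ccc(C#N)cc1`, and that of the second is `CC[N:6]([SiH3:8])[C:7](C)=[O:9]>>CC/[N:6]=[C:7](\C)[O:9][SiH3:8]`. The silyl group moves from nitrogen to oxygen: Si8-O9 forms and Si8-N6 breaks. N6-C7 rises to a double bond, and C7-O9 drops to a single bond. The group that varies therefore stands on a reacting atom, N6, whose bond to silicon is lost.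

What should the change do? The forecaster pictured silicon bridging N6 and O9 in the transition state. It reasoned that the N6-C7-O9 unit would take on negative character there. Anything that stabilized negative charge on N6 or weakened the nitrogen-silicon bond should lower the barrier. An ethyl group on N6 was expected to leave a strong nitrogen-silicon bond. The forecaster expected a weaker bond with the 4-cyanophenyl ring, and it thought that charge on N6 could spill onto the ring and the cyano group. The forecaster concluded that the 4-cyanophenyl member would have the lower barrier, and it guessed a size for the gap.

What follows is electronic energy at ωB97M-V/def2-TZVP on geometries from B3LYP-D3(BJ)/def2-SVP in the gas phase wherever nothing else is named, with each barrier counted from the reactant at its lowest located minimum. On the direction of the change, the blind forecast that the 4-cyanophenyl member would have the lower barrier holds: the barrier in electronic energy above the reactant at its lowest located minimum at ωB97M-V/def2-TZVP//B3LYP-D3(BJ)/def2-SVP in the gas phase for the ethyl member, 11.3 kcal/mol, is higher than that for the 4-cyanophenyl member, 10.2 kcal/mol. The blind forecast of 3.0 kcal/mol for the gap by which the 4-cyanophenyl member would lie below the other, both barriers taken in electronic energy above the reactant at its lowest located minimum at ωB97M-V/def2-TZVP//B3LYP-D3(BJ)/def2-SVP in the gas phase, came out 1.9 kcal/mol too large, which counts as a hit. From one member to the other, the barrier in electronic energy above the reactant at its lowest located minimum at ωB97M-V/def2-TZVP//B3LYP-D3(BJ)/def2-SVP in the gas phase of the 4-cyanophenyl member lies 1.1 kcal/mol below that of the ethyl member.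

What do the two transition states look like? The bond to ask about at once is Si8-N6, which ends on the atom that carries the varied group, and then Si8-O9. By bond order is meant the Wiberg bond order in the IAO basis, at B3LYP-D3(BJ)/def2-SVP. For these two bonds, the two members are about the same in the Si8-O9 distance, the Si8-N6 distance, the mean share of their change in bond order that the two forming and breaking bonds have made and the synchronicity, all at the transition state. As for the place on the path, the transition state is central in both members.

Where does each step end? Here the two products come into the comparison with their reactants: the reaction energy in electronic energy between the separate, relaxed molecules of the two sides at ωB97M-V/def2-TZVP//B3LYP-D3(BJ)/def2-SVP in the gas phase for the ethyl member, 3.9 kcal/mol, is higher than that for the 4-cyanophenyl member, -0.2 kcal/mol.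

One question remains: how do the barriers look with the method that supplied the geometries? For that method, the barrier in electronic energy above the reactant at its lowest located minimum at B3LYP-D3(BJ)/def2-SVP in the gas phase for the ethyl member, 13.6 kcal/mol, is higher than that for the 4-cyanophenyl member, 11.6 kcal/mol.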